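`C[C:1](C[CH:5]=[O:7])([OH:2])[CH2:6]N`

Student: How high is the barrier when the aminomethyl carbon C6 shifts from C1 to C5 in `C[C:1]([OH:2])([CH2:6]N)C[CH:5]=[O:7]`, and what does the saddle point look like?

Tutor: Let me begin with somebody who saw only the drawn structures. The forecaster pictured a cyclic rearrangement in which the aminomethyl group would shift while the hydroxyl proton would be handed from one oxygen to the other. The forecaster judged the ring of reacting atoms to be comfortable in shape. The forecaster thought the chemistry itself would be demanding, since a carbon-carbon bond would have to be given up and another made in a neutral, closed-shell framework. The only help it expected would come from the proton transfer and from the developing carbonyl group at C1. The forecaster argued that the amino group could ease the cost somewhat and that the methyl group could steady the emerging ketone. From this the forecaster concluded that the barrier should be large, and it named a figure.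

On the look of the saddle point, the forecaster reasoned that the driving force would be small. With such a barrier it expected a transition state in the middle between the two sides. The forecaster pictured C6-C1 as stretched but not gone. The proton was expected to be roughly shared between the two oxygens, and the forecaster thought that O2 would still keep some grip on it.

Now read the structures yourself. The labelled reaction is `C[C:1](C[CH:5]=[O:7])([OH:2])[CH2:6]N>>C[C:1](C[CH:5]([OH:7])[CH2:6]N)=[O:2]`. In the reactant C6 is bonded to C1, and H2 sits on O2. In the product C6 is bonded to C5, and the former H2 sits on O7. Between the two pictures C5-C6 forms and O7-H2 forms, while C6-C1 breaks and O2-H2 breaks. C1-O2 rises to a double bond, and C5-O7 drops to a single bond. The atoms C6, C1, O2, H2, O7 and C5 make up a ring of six at the saddle point.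

What distances does the calculation give there? It finds C5-C6 at 2.14 Å and O7-H2 at 1.49 Å and C6-C1 at 2.35 Å and O2-H2 at 1.06 Å at the transition state. For a second view of the same picture we need a convention: bond orders are Wiberg bond orders in the IAO basis and charges are IAO charges, at B3LYP-D3(BJ)/def2-SVP on the data set's geometries. On the two carbon-carbon bonds: C6-C1 has made 70% of its change in bond order at the transition state, and C5-C6 has made 42% of its change in bond order. On the proton: O2-H2 and O7-H2 are about equally far along at the transition state. The calculation also gives C1-O2 with a bond order of 1.31 at the transition state and C5-O7 with a bond order of 1.47. For the four bonds as a group, on average the four forming and breaking bonds stand at 41% of their change in bond order.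

That brings us to your question about the height, and to a word on conventions: the level is B3LYP-D3/TZVP in the gas phase and the energies are given in electronic energy, unless something else is named; a barrier is counted from the reactant as the data set optimised it on its own. Bond orders and charges are ours, at B3LYP-D3(BJ)/def2-SVP on the geometries of the RGD1 data set; the energies are that set's own, at B3LYP-D3/TZVP; the set assigned the saddle point to this reaction with a trained classifier, and it reports no path followed from it at a DFT level. For the forward direction the calculation gives a barrier in electronic energy at B3LYP-D3/TZVP in the gas phase (above the reactant as the data set optimised it on its own) that comes to 63.0 kcal/mol. Between the two sides it gives a -5.4 kcal/mol reaction energy in electronic energy at B3LYP-D3/TZVP in the gas phase (between the molecules of the two sides, each as the data set optimised it on its own). For the way back it gives a reverse barrier in electronic energy at B3LYP-D3/TZVP in the gas phase (above the product as the data set optimised it on its own) that comes to 68.4 kcal/mol.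

Now the verdicts, item by item. On the height: the blind forecast of 38.0 kcal/mol for the barrier in electronic energy at B3LYP-D3/TZVP in the gas phase (above the reactant as the data set optimised it on its own) was 25.0 kcal/mol too low. On the breaking carbon-carbon bond: the blind forecast of 2.15 Å for C6-C1 at the transition state was 0.20 Å too short. On the proton and its new oxygen: the forecast of 1.25 Å for O7-H2 was 0.24 Å too short. On the position of the saddle point: the blind forecast that the transition state would be central holds: the transition state is central.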